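Bonds to track in `C[S@:9]([CH2:8][C:4](c1cccnc1)=[CH2:3])=[O:7]>>C[S:9][O:7][CH2:3][C:4](c1cccnc1)=[CH2:8]`: C3-O7 has to form and C8-S9 has to break.

The step drawn here, read from left to right, is a [2,3]-sigmatropic rearrangement of an allylic sulfoxide or selenoxide (the Mislow-Evans type).

Notes on the left side. The reactant is a sulfoxide: S9 carries a methyl group, the oxygen O7 and the methylene carbon C8, and it is a stereocentre as drawn. C8 links the sulfur to C4. C4 bears a pyridine ring and is double-bonded to the terminal methylene C3.

Now the right side. The product is a sulfenate ester, an open chain in which O7 bridges S9 and C3. Sulfur has only two neighbours here, the methyl group and O7, and the drawing gives it no stereo mark. S9-O7 drops to a single bond. C3-C4 drops to a single bond, and C4-C8 rises to a double bond. C8 is the terminal methylene on this side, and C3 is the methylene carbon attached to oxygen. At the transition state the reacting atoms form a ring of five atoms: C3, C4, C8, S9 and O7.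

A reaction energy is the difference between the reactant and the product, each at its lowest located minimum; the comparison is of electronic energies in the gas phase; the geometries come from B3LYP-D3(BJ)/def2-SVP and stay the same at both levels.

At M06-2X/def2-TZVP this step's reaction energy is -0.8 kcal/mol; at ωB97M-V/def2-TZVP it is 1.1 kcal/mol; the shift is +1.9 kcal/mol; the reaction energy's sign turns between the two levels.

Among the 139 steps counted for this class, the median shift is +1.4 kcal/mol and eight of ten fall between 0.0 kcal/mol and +2.2 kcal/mol; this step, one of those counted, lies inside that span.

On a further step of the class, add 1.4 kcal/mol to the value at M06-2X/def2-TZVP, and the result estimates its reaction energy at ωB97M-V/def2-TZVP, allowing 1.4 kcal/mol, as far as that span reaches from the median; such a margin covers the move from one level to the other and says nothing of the error left at the second.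

Applied to this step, the rule turns -0.8 kcal/mol into 0.6 kcal/mol (plus 1.4 kcal/mol); the calculation at ωB97M-V/def2-TZVP has 1.1 kcal/mol, a gap of 0.5 kcal/mol, inside the margin.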